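`C[N-:7][N+:8]#[C:1]c1ccc([N+](=O)[O-])cc1.C[C:6]#[CH:5]`

A methyl group on N7, a para-nitrophenyl group on C1, a methyl group on C6 and a hydrogen on C5: these are the groups at the reacting atoms of `C[N-:7][N+:8]#[C:1]c1ccc([N+](=O)[O-])cc1.C[C:6]#[CH:5]>>C[n:7]1[n:8][c:1](-c2ccc([N+](=O)[O-])cc2)[c:6](C)[cH:5]1`.

The step drawn here, read from left to right, is a 1,3-dipolar cycloaddition of a nitrile imine to an alkyne.

What is the molecule on the left that holds the nitrogens? In `C[N-:7][N+:8]#[C:1]c1ccc([N+](=O)[O-])cc1` a chain of three atoms runs N7, N8, C1. N7 carries a formal negative charge, N8 carries a formal positive charge, and a triple bond joins N8 to C1. The nitro group stands para to C1 on the benzene ring and is drawn with a charge pair of its own.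

What is its partner? `[CH:5]#[C:6]C` is propyne, a chain of three carbons. C5 is the terminal carbon, and the triple bond C6-C5 joins it to C6, the carbon that bears the methyl group.

What stands on the right? `C[c:6]1[cH:5][n:7](C)[n:8][c:1]1-c1ccc([N+](=O)[O-])cc1` is a pyrazole, a five-membered ring with two adjacent nitrogen atoms. Its ring atoms, in order, are N7, N8, C1, C6 and C5.

Which bonds are new? Two bonds form. The new bond C1-C6 joins the carbon bearing the aryl group to the carbon bearing the methyl group. The new bond N7-C5 joins the nitrogen bearing the methyl group to the carbon bearing the hydrogen.

Which bonds are gone? No bond between labelled atoms breaks. C1-N8 and C6-C5, drawn triple on the left, are drawn as ring bonds of the pyrazole on the right. Neither N7 nor N8 carries a formal charge in the product.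

Both levels are run on one set of geometries, from B3LYP-D3(BJ)/def2-SVP; electronic energies in the gas phase are used throughout; each reaction energy is taken between the separate, relaxed molecules of the two sides.

At M06-2X/def2-TZVP this step's reaction energy is -108.7 kcal/mol; at ωB97M-V/def2-TZVP it is -114.3 kcal/mol: a shift of -5.6 kcal/mol.

Among the 384 steps counted for this class, the median shift is -4.0 kcal/mol and eight of ten fall between -5.1 kcal/mol and -3.1 kcal/mol; this step is among those counted and lies under that span.

As to a further step of the class, its reaction energy at M06-2X/def2-TZVP less 4.0 kcal/mol stands for the one at ωB97M-V/def2-TZVP; 1.1 kcal/mol is the margin (how far that span reaches from its median); that margin is on the change of level alone.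

Applied to this step, the rule turns -108.7 kcal/mol into -112.7 kcal/mol (less 4.0 kcal/mol); at ωB97M-V/def2-TZVP the calculation gives -114.3 kcal/mol, 1.6 kcal/mol away, outside the margin.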